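Student: How high is the barrier when methane adds to the ketone group of `CC(=O)/C=C(\N)O`, and what does the transition state look like?

Let me begin with what a forecaster had in hand when asked the same thing. It saw the drawn structures, the list of bonds that change, the method and the medium. It saw nothing of the calculation itself.

The reaction is `C[C:3](/C=C(\N)O)=[O:7].[CH4:2]>>C[C:3](/C=C(\N)O)([OH:7])[CH3:2]`. The reactants are the ketone `C[C:3](/C=C(\N)O)=[O:7]` and methane `[CH4:2]`, and there is one product, `C[C:3](/C=C(\N)O)([OH:7])[CH3:2]`. Read the drawings side by side. In methane, H2 is bonded to C2, and in the ketone C3 carries a double bond to O7. In the product C2 sits on C3 and the former H2 sits on O7. So C3-C2 forms, O7-H2 forms, and C2-H2 breaks, while C3-O7 drops to a single bond. The four reacting atoms, C2, H2, O7 and C3, make up a ring of four at the saddle point.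

Now the forecaster's reasoning. The forecaster reasoned that methane offers almost no polarisation and a strong, directional bond to hydrogen. It reasoned that a ring of four would be poorly aligned with the orbitals of the carbonyl group, so the barrier should be very large. The forecaster argued that the amino and hydroxy groups at the other end of the double bond would feed electron density toward C3, and it expected the new bond to carbon to form more reluctantly for that. The forecaster thought the product would give up this conjugation, so the energy change should be near neutral or slightly positive. From that balance it expected a transition state that is central. For the geometry, the forecaster pictured a long carbon-carbon distance, since it thought such bonds form over a long range in four-centre processes. The hydrogen was expected to be partly transferred to oxygen.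

Next, the geometry of the saddle point. The calculation gives lengths of 2.41 Å for C3-C2 and 1.12 Å for O7-H2 and 1.62 Å for C2-H2 at the transition state.

To ask how much of each bond is present we need a convention: charges are IAO charges and bond orders are Wiberg bond orders in the IAO basis, at B3LYP-D3(BJ)/def2-SVP on the data set's geometries. The calculation gives C3-C2 with a bond order of 0.25 at the transition state, O7-H2 with a bond order of 0.50 and C2-H2 with a bond order of 0.27. The carbonyl bond appears as C3-O7 with a bond order of 1.05. On how much each has changed: C3-C2 has made 26% of its change in bond order, and O7-H2 has made 57% of its change in bond order. For the breaking bond, C2-H2 has made 72% of its change in bond order. As one figure for all three, on average the three forming and breaking bonds stand at 52% of their change in bond order. The charges in the ring of four come out as a charge of -0.74 e on C2, a charge of 0.32 e on H2 and a charge of -0.59 e on O7. The carbonyl carbon carries a charge of 0.37 e on C3.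

Now your question about height, which needs a word on the energies: unless something else is named, an energy here is an electronic energy at B3LYP-D3/TZVP in the gas phase, and a barrier is counted from the separate reactants, each as the data set optimised it on its own. Bond orders and charges are ours, at B3LYP-D3(BJ)/def2-SVP on the geometries of the RGD1 data set; the energies are that set's own, at B3LYP-D3/TZVP; the set assigned the saddle point to this reaction with a trained classifier, and it reports no path followed from it at a DFT level. For the addition the calculation gives a barrier in electronic energy at B3LYP-D3/TZVP in the gas phase (above the separate reactants, each as the data set optimised it on its own) that comes to 80.6 kcal/mol. Between the two sides it gives a reaction energy in electronic energy at B3LYP-D3/TZVP in the gas phase (between the molecules of the two sides, each as the data set optimised it on its own) that comes to 10.8 kcal/mol. At this level the calculation puts the addition further uphill than the near-neutral or slightly positive change that was forecast. For the way back it gives a 69.7 kcal/mol reverse barrier in electronic energy at B3LYP-D3/TZVP in the gas phase (above the product as the data set optimised it on its own).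

That leaves the verdicts, item by item. On the barrier: the blind forecast of 85.0 kcal/mol for the barrier in electronic energy at B3LYP-D3/TZVP in the gas phase (above the separate reactants, each as the data set optimised it on its own) came out 4.4 kcal/mol too high. On the carbon-carbon distance: the blind forecast of 2.15 Å for C3-C2 at the transition state came out 0.26 Å too short. On the distance from oxygen to hydrogen: the forecast of 1.35 Å for O7-H2 came out 0.23 Å too long. On the position of the saddle point: the blind forecast that the transition state would be central holds: this is a central transition state.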